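`Cl[C:2]#[N+:3][N-:5]c1ccccc1.O=C[CH:9]=[CH2:1]`

Two bonds have to be made: C2-C9 forms and N5-C1 forms. No bond is marked as breaking outright. The partners are `Cl[C:2]#[N+:3][N-:5]c1ccccc1`, in which C2 carries the chlorine, N3 the formal positive charge and N5 the formal negative charge and the phenyl group, and `O=C[CH:9]=[CH2:1]`, in which C9 bears the aldehyde group and C1 is the methylene end. The product is `O=C[C@@H:9]1[C:2](Cl)=[N:3][N:5](c2ccccc2)[CH2:1]1`, a ring of five atoms as drawn.

What becomes of the bonds that lie inside the new ring? The triple bond C2-N3 is drawn as a double bond in the product. C9-C1 drops to a single bond. The chlorine stays on C2, the phenyl group on N5 and the aldehyde group on C9.

What shape does the saddle point take? The reacting atoms C1, C9, C2, N3 and N5 form a ring of five atoms there, and the aldehyde's carbonyl group is s-trans to the C9-C1 double bond.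

Three things are open. Where on the path does the energy reach its top, and how high is that top? How far have the two new bonds come at that place? Does the path pass through a stop on the way, or does it run through?

Two conventions are needed for reading the path. On the bonding side, by bond order is meant the Wiberg bond order in the IAO basis, by charge the IAO charge. On the energy side, energies are given in electronic energy at B3LYP-D3(BJ)/def2-SVP in the gas phase, unless something else is named, and a barrier is counted from the complex of the two partners.

The thing to look at on the reactant side of the path is the pair of gaps between the partners, from C2 to C9 and from N5 to C1. In the calculation, 26% into the stretch of the path in which the bonds change, the electronic energy at B3LYP-D3(BJ)/def2-SVP in the gas phase stands at 3.4 kcal/mol above the complex of the two partners; C2-C9 is 2.54 Å long (bond order 0.11), N5-C1 is 2.52 Å long (0.13).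

Where does the top of the path lie? According to the computed path, the transition state comes at 35% of the stretch of the path in which the bonds change. At that place, 35% into the stretch of the path in which the bonds change, the electronic energy at B3LYP-D3(BJ)/def2-SVP in the gas phase stands at 3.7 kcal/mol above the complex of the two partners; C2-C9 is 2.42 Å long (bond order 0.17), N5-C1 is 2.41 Å long (0.19).

How is this position to be judged against the whole of the bond changes? Judged by how far the bond changes have come, the transition state is early.

Which of the two new bonds has come further at the saddle point? The bond orders settle it: at the transition state, N5-C1 and C2-C9 are about equally far along.

What to look at next is the same pair of contacts beyond the top, again with the energy beside them. There, 51% into the stretch of the path in which the bonds change, the electronic energy at B3LYP-D3(BJ)/def2-SVP in the gas phase stands at 1.9 kcal/mol above the complex of the two partners; C2-C9 is 2.21 Å long (bond order 0.34), N5-C1 is 2.24 Å long (0.35).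

Where does each new bond pass the middle of its own change? For the carbon-carbon contact, C2-C9 reaches half of its change at 60% of the stretch of the path in which the bonds change. For the nitrogen-carbon contact, N5-C1 reaches half of its change at 60% of that stretch.

Is there a resting place anywhere between the complex and the ring? In the computed profile, the path runs in one stage.

How high, then, is the climb? The path's own top corresponds to a barrier of 3.7 kcal/mol in electronic energy above the complex of the two partners at B3LYP-D3(BJ)/def2-SVP in the gas phase. With the energy taken anew on the same geometries, the calculation gives a barrier of 6.1 kcal/mol in electronic energy above the complex of the two partners at ωB97M-V/def2-TZVP//B3LYP-D3(BJ)/def2-SVP in the gas phase.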